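A: The drawn reaction is `c1cccc(S[C@H]2CC([C@@H]3O[CH2:4][C@H]2O3)=O)c1C(O)=O.c1c2C([N:3](C(c2ccc1)=O)[O:1])=O>>c1(S[C@@H]2[C@@H]3O[C@@H](O[CH:4]3)C(=O)C2)c(C(=O)O)cccc1.C1([N:3](C(=O)c2ccccc12)[OH:1])=O`.

B: What can be read off the structures?

A: In the substrate, C4 is a methylene carbon of the bicycle, bonded to one ring oxygen and carrying H4. The phthalimide oxyl has its open site at O1, bonded to N3. C4-H4 breaks and H4-O1 forms.

B: What kind of step is it?

A: This is a hydrogen atom transfer to the phthalimide N-oxyl radical.

B: What would one expect from the structures alone?

A: The forecaster was shown the drawings, the bonds that change, the method and the questions, and no number. It reasoned that the lone pair of the ring oxygen on C4 should stabilise the developing radical.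

B: And what would count against that?

A: The forecaster expected the rigid bicycle to limit the overlap of that lone pair with the breaking bond. It thought the ring would resist the flattening of the radical centre. It also reasoned that the nearby ketone and the acetal carbon should make the site less attractive to an electrophilic oxygen radical.

B: And the barrier?

A: The forecaster reasoned that the loss of zero-point energy in the stretching mode should lower it, and that a tighter transition state should raise the free energy slightly. It judged that the rigid, electron-poor framework should add a further penalty.

B: And the geometry around H4?

A: The forecaster reasoned that the bond at C4 should be somewhat stronger than the new bond at O1. It expected a slightly late transition state, with H4 a little closer to O1 than to C4.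

B: Where does the calculation come out?

A: Barriers are counted from the partners' complex, as gas-phase free energy (Grimme's treatment of low modes, at 298 K and 1 atm). The neural network potential OrbMol v2 provided the structures and energies. The potential imitates ωB97M-V/def2-TZVPD. The electronic energies were corrected by a small network trained on like steps at the potential's target DFT level. The step has a barrier of 20.9 kcal/mol. The blind guess of 18.0 kcal/mol for the barrier ended up 2.9 kcal/mol too low. Only one starting arrangement and conformer of the partners was followed.

B: And the energy of the whole step?

A: It comes with a 14.2 kcal/mol reaction energy between the path's two minima, with the products together as one complex.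

B: What of the oxyl itself?

A: Around O1 the calculation finds N3-O1 at 1.25 Å in the path's first minimum, N3-O1 measuring 1.33 Å in the transition structure and N3-O1 measuring 1.36 Å at the product end of the path.

B: Now the bonds to H4, beginning at oxygen.

A: The product side has an H4-O1 separation of 0.98 Å at the product end, and the saddle point has H4-O1 of length 1.21 Å at the transition state. The forecast of 1.19 Å for H4-O1 turned out 0.02 Å too short.

B: And at carbon?

A: The reactant side shows C4-H4 of length 1.09 Å at the path's start, set beside C4-H4 of length 1.33 Å at the transition state. The guess of 1.31 Å for C4-H4 came out 0.02 Å too short. A hydrogen bond that is not drawn joins a hydroxyl hydrogen that stays on its atom to a carbonyl oxygen (two bonds from N3) at all three points. The thermal terms stem from the potential without the correction.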